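`CCO[C@H:3]1[CH2:8][C:9](c2ccccc2)=[N:2]1`

The bonds at stake are C8-C3, which must break, and C8-C9, N2-C3 and C9-N2, which must change their order, in `CCO[C@H:3]1[CH2:8][C:9](c2ccccc2)=[N:2]1>>CCO/[CH:3]=[N:2]\[C:9](c1ccccc1)=[CH2:8]`. As drawn, from left to right, this step is a four-electron ring opening of a 1-azetine. The reactant, `CCO[C@H:3]1[CH2:8][C:9](c2ccccc2)=[N:2]1`, is a four-membered ring of N2, C3, C8 and C9, and the one double bond inside that ring is C9-N2. N2 is bonded to C3 by a single bond and carries no hydrogen and no substituent. C3 is a saturated ring carbon; it bears an ethoxy group through the oxygen atom and one hydrogen, and it is the one stereocentre of the reactant. C8 is the methylene of the ring, with two hydrogens, joined by single bonds to C3 and to C9. C9 bears a phenyl group and no hydrogen. The two substituted ring atoms, C3 and C9, stand across the ring from each other. The single bond to be cut, C8-C3, joins the methylene carbon to the carbon that bears the ethoxy group. In the same step C8-C9 rises to a double bond, N2-C3 rises to a double bond and C9-N2 drops to a single bond. The product, `[CH2:8]=[C:9](/[N:2]=[CH:3]\OCC)c1ccccc1`, is an open chain in which N2 stands between two double bonds. C8 is now a terminal methylene, C3 keeps its ethoxy group and its hydrogen and is a stereocentre no longer, and the ethoxy group and C9 are drawn on the same side of N2-C3. Barriers from the reactant at its lowest located minimum, in electronic energy, in the gas phase, on geometries optimised at B3LYP-D3(BJ)/def2-SVP. At B3LYP/def2-SVP this step's barrier is 39.2 kcal/mol, at B3LYP-D3(BJ)/def2-SVP 38.2 kcal/mol: a move by -1.0 kcal/mol. Of its class 328 steps are computed alike: for them that move has a median of -0.3 kcal/mol, and eight of ten lie between -1.3 kcal/mol and +0.3 kcal/mol: this step lies inside that span. Between B3LYP/def2-SVP and B3LYP-D3(BJ)/def2-SVP the class's median move is small, -0.3 kcal/mol: on a next step of this class computed alike it is the allowance that counts: 1.0 kcal/mol around the barrier at B3LYP/def2-SVP with the median added, as in eight of ten or more of these steps. Held against this step: the sum, 38.9 kcal/mol, lies 0.7 kcal/mol from the barrier at B3LYP-D3(BJ)/def2-SVP, 38.2 kcal/mol: inside the allowance.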